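Of the two saddle points found when `C[CH2:3]C` meets `N[O:4][CH:2]=[O:9]`, each with a ring of four reacting atoms, which has the smaller barrier, and in what do the two differ?

Begin with the structures. The alkane has three carbons, and its central carbon C3 carries the reacting hydrogen H3. In the partner, the carbon C2 carries one hydrogen and two oxygen atoms: O9, doubly bonded, and O4, singly bonded and joined in turn to an amino nitrogen. In both channels C3-H3 breaks and C3-C2 forms. The fork lies at the oxygen that takes H3, and the choice of oxygen fixes what becomes of the partner.

Channel 1 is drawn as `C[CH2:3]C.N[O:4][CH:2]=O>>C[CH:3](C)[CH:2]=O.N[OH:4]`. Here H3-O4 forms and C2-O4 breaks. The product side holds two molecules, `C[CH:3](C)[CH:2]=O` and `N[OH:4]`. In the products the nitrogen and O4 stand bonded in one molecule with the former H3 on O4, and C2 carries C3 and its doubly bonded oxygen.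

Channel 2 is drawn as `C[CH2:3]C.NO[CH:2]=[O:9]>>C[CH:3](C)[CH:2](ON)[OH:9]`. Here H3-O9 forms and C2-O9 drops to a single bond. The product side is one molecule, `C[CH:3](C)[CH:2]([OH:9])ON`, in which C2 carries C3, the hydroxyl oxygen O9 and O4 with its nitrogen.

At the transition state the reacting atoms form a ring of four atoms in each channel: C3, H3, O4 and C2 in channel 1, and C3, H3, O9 and C2 in channel 2. The ring of channel 1 holds the singly bonded oxygen, and that of channel 2 the doubly bonded one.

One convention comes in here: by bond order is meant the Wiberg bond order in the IAO basis, by charge the IAO charge, at B3LYP-D3(BJ)/def2-SVP on the data set's geometries. Three questions are open. How far has each changing bond come at each saddle point? How high is each barrier? What sets the two transition states apart?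

Take channel 1, and the two bonds that break there: C3-H3 stands at 64% of its change in bond order at the transition state of channel 1, and C2-O4 stands at 53% of its change in bond order. On the two bonds that form: H3-O4 stands at 41% of its change in bond order, and C3-C2 and H3-O4 are about equally far along at the transition state of channel 1.

Now channel 2, with its own oxygen in the ring: C3-H3 stands at 70% of its change in bond order at the transition state of channel 2, and H3-O9 stands at 35% of its change in bond order. How do the bonds of this ring stand against one another? C3-H3 is further along than C3-C2 at the transition state of channel 2, and at the transition state of channel 2, H3-O9 is less advanced than C3-H3.

What do the two saddle points share? The transition state is central in both channels, and the two channels are about the same in the share of its change in bond order that C3-C2 has made and the charge on C3, all at the transition state. The bond that breaks in both channels gives the contrast: the share of its change in bond order that C3-H3 has made at the transition state of channel 1, 64%, is smaller than that at the transition state of channel 2, 70%.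

How high does each saddle point stand? For the energies, unless something else is named, an energy here is an electronic energy at B3LYP-D3/TZVP in the gas phase, and a barrier is counted from the separate reactants, each as the data set optimised it on its own. The energies are the RGD1 data set's own, at B3LYP-D3/TZVP; the set assigned each saddle point to its reaction with a trained classifier and reports no path followed from any of them at a DFT level; bond orders and charges are ours, at B3LYP-D3(BJ)/def2-SVP on the data set's geometries. Going from channel 1 to channel 2 raises the barrier in electronic energy at B3LYP-D3/TZVP in the gas phase (above the separate reactants, each as the data set optimised it on its own) by 5.5 kcal/mol, from 71.6 kcal/mol to 77.1 kcal/mol. On the fork as asked: channel 1 has the lower barrier of the two channels told here.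

Turning to the two product sides, the reaction energy in electronic energy at B3LYP-D3/TZVP in the gas phase (between the molecules of the two sides, each as the data set optimised it on its own) on channel 2, -0.7 kcal/mol, is lower than that on channel 1, 8.6 kcal/mol.

What differs in the charges at the two saddle points? Look at C2, the carbon that holds the ring oxygen in each channel: the charge on C2 at the transition state of channel 1, 0.31 e, is more negative than that at the transition state of channel 2, 0.36 e. The ring oxygens themselves appear as O4 with a charge of -0.38 e at the transition state of channel 1 and as O9 with a charge of -0.64 e at the transition state of channel 2. For the hydrogen between C3 and the ring oxygen, the charge on H3 at the transition state of channel 1, 0.31 e, is more negative than that at the transition state of channel 2, 0.36 e.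

Does the charge on H3 go along with the barrier in this pair?

In this pair the lower barrier in electronic energy at B3LYP-D3/TZVP in the gas phase goes with the less positive charge on H3 at the transition state.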